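`C/[N:2]=[N+:8](\C)[N-:7]C(=O)C(F)(F)F.N#CC[CH:3]=[CH2:5]`

Five atoms, N2, N8, N7, C5 and C3, make up the ring in which the bonds change, and the step as drawn is `C/[N:2]=[N+:8](\C)[N-:7]C(=O)C(F)(F)F.N#CC[CH:3]=[CH2:5]>>C[N:2]1[N:8](C)[N:7](C(=O)C(F)(F)F)[CH2:5][C@H:3]1CC#N`. As drawn, from left to right, this step is a 1,3-dipolar cycloaddition of an azimine to an alkene. The left side holds two molecules. The azimine `C/[N:2]=[N+:8](\C)[N-:7]C(=O)C(F)(F)F` is an open chain of three nitrogens, with a formal plus charge on the middle atom N8 and a formal minus charge on the end atom N7. A double bond joins N2 to N8. N2 and N8 each bear a methyl group, and N7 bears a trifluoroacetyl group. The alkene `[CH2:5]=[CH:3]CC#N` is a nitrile with its double bond, C3-C5, at the end of the chain: C5 is a methylene end, and the cyanomethyl group stands on C3. The right side holds one molecule, `C[N:2]1[C@H:3](CC#N)[CH2:5][N:7](C(=O)C(F)(F)F)[N:8]1C`, a saturated five-membered ring of three nitrogens and two carbons. Two bonds form: N2-C3 joins one end of the azimine to the carbon with the cyanomethyl group, and N7-C5 joins the other end to the methylene carbon. N2-N8 drops to a single bond, and C3-C5 drops to a single bond. The formal charges on N8 and N7 are gone from the product as drawn. In the ring, the cyanomethyl group stands on the carbon bonded to N2, and the trifluoroacetyl group stands on the nitrogen bonded to C5. C3 is a stereocentre in the product, drawn with one configuration. Geometries, harmonic frequencies and energies are all computed at B3LYP-D3(BJ)/def2-SVP in the gas phase; both reaction energies are differences between the separate, relaxed molecules of the two sides, product side less reactant side; in this class two molecules become one; free energies are for ideal gases at 298.15 K, each species at 1 atm. This step's reaction energy is -46.9 kcal/mol in electronic energy and -26.8 kcal/mol in free energy: a correction of +20.1 kcal/mol. The entropy term alone comes to +16.4 kcal/mol: the product is one molecule where two moved and turned freely, and that motion is now vibration; beside the entropy term stands +3.7 kcal/mol of zero-point energy and thermal enthalpy. Over all 22,021 computed steps in which two molecules become one, whatever their class, none larger than 28 non-hydrogen atoms, +18.1 kcal/mol is the median correction, and from +16.1 kcal/mol to +19.7 kcal/mol lie four in five; for a similar step of a class not counted here: add 18.1 kcal/mol to its electronic reaction energy; margin 2.0 kcal/mol. The margin is too narrow for some kinds of joining, though, whose correction is only about 15 kcal/mol. Narrowed to this class (232 counted steps) the median correction is +19.0 kcal/mol and four in five fall between +17.4 kcal/mol and +19.8 kcal/mol; the step told here stands over that range. The class's rule gives a further step's reaction energy in free energy as its electronic reaction energy plus 19.0 kcal/mol, give or take 1.6 kcal/mol, as far as that range reaches from the median; such a margin covers the correction alone and says nothing of how accurate either reaction energy is. For this step the count of molecules alone leads to -28.8 kcal/mol, the calculation to -26.8 kcal/mol: a gap of 2.0 kcal/mol, inside the count's margin of 2.0 kcal/mol. By the class's median, -46.9 kcal/mol plus 19.0 kcal/mol, the estimate for this step is -27.9 kcal/mol: a gap of 1.1 kcal/mol to the computed -26.8 kcal/mol, inside the class's margin of 1.6 kcal/mol; here the class's rule comes nearer; since the class's margin is the longer side of the class's range, a step beyond the end nearer the median can still lie inside that margin.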